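Student: How close can one get to this transition state and its barrier from the drawn structures alone?

Let us begin with what the forecaster could see. It had the reactant `C[O:5][C:6](C)(C(N)O)[O:1][CH3:4]`, the two products `C[O:5][CH3:4]` and `C[C:6](C(N)O)=[O:1]`, and the list of bonds that change. It had no number of the calculation. From the drawings anyone can read the following. C6 carries two methoxy groups, one through O1 and one through O5. The methyl carbon C4 sits on O1 in the reactant and on O5 in the product. C4-O5 forms, O1-C4 breaks and C6-O5 breaks. C6-O1 rises to a double bond. The reacting atoms C6, O1, C4 and O5 make a ring of four atoms at the transition state.

Now the reasoning. The forecaster reasoned that a methyl group handed between two oxygens on one carbon could not take the collinear arrangement it would like for a substitution. It expected O5 to approach C4 from the front side at a sharp angle. The forecaster thought that nothing in the surroundings would steady separated charge, and it expected the barrier to be high for that reason. The forecaster pictured the transition state as something like an ion pair, with C6-O5 stretched a great deal. It reasoned that a lone pair on O1 would steady a cationic C6, and it thought that this should put the barrier at the low side of what it assumed for such four-centre methyl transfers. The forecaster expected the forming C4-O5 contact to be long. It pictured the methyl group roughly between the two oxygens, and it judged the transition state central on that ground.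

The saddle point and the energies are the RGD1 data set's: electronic energies at B3LYP-D3/TZVP in the gas phase, each side as the set optimised it, each molecule on its own. The set assigned the saddle point to this reaction with a trained classifier and reports no path followed from it at a DFT level. Bond orders (Wiberg, IAO basis) and IAO charges are ours, at B3LYP-D3(BJ)/def2-SVP on the set's geometries.

Take the methyl transfer to begin with. The optimised saddle point has C4-O5 at 2.05 Å at the transition state. On this forming bond, the forecast of 2.00 Å for C4-O5 came out 0.05 Å too short, which counts as a hit. Its partner on the other side of the methyl group shows O1-C4 at 2.17 Å, and the bond orders come out as a bond order of 0.40 for C4-O5 and a bond order of 0.40 for O1-C4.

Next comes the bond between the ketal carbon and the departing oxygen. Here the geometry has C6-O5 at 1.54 Å, with a bond order of 0.74 for C6-O5. The forecast of 2.35 Å for C6-O5 came out 0.81 Å too long. Beside it, the bond that becomes the carbonyl group carries a bond order of 1.19 for C6-O1.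

How far has each bond come at the saddle point? In shares of the change in bond order, O1-C4 has made 58% of its change in bond order, and C4-O5 has made 40% of its change in bond order. For the third bond, C6-O5 has made 23% of its change in bond order. Over the set, the three forming and breaking bonds have made 40% of their change in bond order on average. As to where the saddle point lies between the two sides, the blind forecast that the transition state would be central holds: the transition state is central.

The energies remain. The two sides differ by a reaction energy that comes to 6.6 kcal/mol. For the way back there is a 64.2 kcal/mol reverse barrier above the separate products. In the forward direction the calculation finds a barrier above the reactant that comes to 70.9 kcal/mol. Concerning that height, the blind forecast of 72.0 kcal/mol for the barrier came out 1.1 kcal/mol too high, which counts as a hit.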